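Take the step as drawn, `CC(C)C[C@:4]1(C(F)(F)F)[CH2:1][C:9](=O)[O:3]1>>CC(C)C[C:4](C(F)(F)F)=[O:3].O=[C:9]=[CH2:1]`, and begin with what sits on the reacting atoms. What do you find on C4? It carries a trifluoromethyl group and an isobutyl group, and it is bonded to the ring oxygen O3 and to the methylene carbon C1. Next to C1 stands C9, the carbonyl carbon, which closes the ring through O3. The reactant is a ring of four atoms.

Now compare the two sides. What has to change? Two bonds break: C1-C4 and O3-C9. C4-O3 rises to a double bond and gives the ketone, with both groups still on C4. C1-C9 rises to a double bond and gives the ketene. The step drawn here, read from left to right, is a [2+2] cycloreversion of a beta-lactone to a ketene and a carbonyl compound.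

The saddle point and the minima on both sides were optimised at B3LYP-D3(BJ)/def2-SVP. Every other level is a single point on those geometries. Two questions are open. How high is the barrier of this step? And how far does that number differ from one level to the next?

We need a convention before any energy. What follows is electronic energy at B3LYP-D3(BJ)/def2-SVP in the gas phase wherever nothing else is named, with each barrier counted from the reactant at its lowest located minimum.

Take the shifts before the barriers. What does the dispersion term do here? At B3LYP-D3(BJ)/def2-SVP, in electronic energy, the D3(BJ) dispersion term moves the barrier, counted from the reactant at its lowest located minimum, by 0.4 kcal/mol, which counts as about the same. And what happens at the remaining level? In electronic energy in the gas phase, the change from B3LYP-D3(BJ)/def2-SVP to ωB97X-D/def2-SVP//B3LYP-D3(BJ)/def2-SVP raises the barrier, counted from the reactant at its lowest located minimum, by 8.5 kcal/mol.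

With the shifts told, you can ask for the barriers themselves. How high do they stand? On the geometries optimised at B3LYP-D3(BJ)/def2-SVP, the saddle point's and those of the minima on both sides, the barrier in electronic energy above the reactant at its lowest located minimum in the gas phase comes to 54.0 kcal/mol at B3LYP-D3(BJ)/def2-SVP, 54.5 kcal/mol at B3LYP/def2-SVP and 62.5 kcal/mol at ωB97X-D/def2-SVP.

Now leave the saddle point and look at the two ends of the step: the reactant `CC(C)C[C@]1(C(F)(F)F)CC(=O)O1` on one side, the ketone `CC(C)CC(=O)C(F)(F)F` and the ketene `C=C=O` on the other. What separates them? For the geometry's own level, the calculation finds a reaction energy in electronic energy between the separate, relaxed molecules of the two sides at B3LYP-D3(BJ)/def2-SVP in the gas phase that comes to 32.1 kcal/mol. Next comes a reaction energy in electronic energy between the separate, relaxed molecules of the two sides at B3LYP/def2-SVP//B3LYP-D3(BJ)/def2-SVP in the gas phase that comes to 26.3 kcal/mol. The remaining level gives a reaction energy in electronic energy between the separate, relaxed molecules of the two sides at ωB97X-D/def2-SVP//B3LYP-D3(BJ)/def2-SVP in the gas phase that comes to 37.4 kcal/mol.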